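`FC(F)(F)[C:9]1=[C:7](C(F)(F)F)[C@:8]2(c3ccco3)O[C@H:4]1[CH:2]=[CH:3]2>>FC(F)(F)[C:9]#[C:7]C(F)(F)F.c1coc(-[c:8]2o[cH:4][cH:2][cH:3]2)c1`

`FC(F)(F)[C:9]1=[C:7](C(F)(F)F)[C@@H:8]2O[C@H:4]1[CH:2]=[CH:3]2>>FC(F)(F)[C:9]#[C:7]C(F)(F)F.o1[cH:8][cH:3][cH:2][cH:4]1`

The two reactions shown share their class: either one, taken from left to right as drawn, is a retro-Diels-Alder loss of an alkyne from a 7-oxanorbornadiene to a furan.

The single change between the two structures is the group on C8: a 2-furyl group in the 2-furyl member, a hydrogen atom in the hydrogen member. On the left-hand side of each reaction stands one bicyclic molecule. Its bridgehead atoms C8 and C4 are linked by three bridges: a single oxygen atom, the two-carbon unit C3-C2 with its double bond, and the two-carbon unit C9-C7 with its double bond, where C9 and C7 each bear a trifluoromethyl group. On the right-hand side stand two separate molecules. One is common to both members: the alkyne, with C9 and C7 joined by a triple bond. The other holds the five-membered ring of C8, C3, C2, C4 and the oxygen atom. In the hydrogen member it is furan; in the 2-furyl member it is a furan ring joined at C8 by a single bond to a second furan ring. In both members, C8-C7 and C4-C9 break. C9-C7 rises to a triple bond. With the furan ring drawn with localised double bonds, C8-C3 and C2-C4 rise to double bonds, and C3-C2 drops to a single bond. The changed group sits directly on C8, an atom whose bonds change. On the left-hand side C8 is the bridgehead bonded to C7; on the right-hand side it is a ring carbon next to the oxygen atom.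

Reaction energies are ranked with their signs, the more negative being the lower, and not ranked at 1.0 kcal/mol or less apart; the four numbers rest on the structures optimised in the gas phase; one definition serves both members: right-hand side less left-hand side, taken between the separate, relaxed molecules of the two sides; neither the kind of energy nor the level changes: each number is an electronic reaction energy at B3LYP-D3(BJ)/def2-SVP. The reaction energies in the gas phase are 19.0 kcal/mol (the 2-furyl member) and 23.4 kcal/mol (the hydrogen member); the 2-furyl member's reaction energy is the lower of the two, by 4.4 kcal/mol. In a conductor-like polarizable continuum model of toluene the reaction energy of the 2-furyl member is 19.5 kcal/mol and that of the hydrogen member 24.1 kcal/mol: the 2-furyl member is lower in reaction energy by 4.6 kcal/mol. Run the hydrogen member's reaction forwards and the 2-furyl member's backwards, on paper: the energy of that exchange is the hydrogen member's reaction energy less the 2-furyl member's. The step from the gas phase to the conductor-like model of toluene changes the reaction energy of the 2-furyl member by +0.5 kcal/mol and that of the hydrogen member by +0.7 kcal/mol: the difference goes from +4.4 kcal/mol to +4.6 kcal/mol, a change of 0.2 kcal/mol. For 202 counted pairs from 157 reactions of the class, signs aside, the median is 0.6 kcal/mol for a reaction energy's shift and 0.2 kcal/mol for a difference's change, and 0.4 kcal/mol bounds the change in eight pairs out of ten; a lower member is named in the gas phase in 108 pairs; in the conductor-like model of toluene that member stays lower in 101, gives way in none, and the call is too close in 7; this pair is one of the pairs counted for the class. On a further pair from this class, the difference in the gas phase is kept as the estimate in the conductor-like model of toluene, with 0.4 kcal/mol either way covering eight cases out of ten; the lower member stays the lower in 101 of 108 pairs that can be ranked; one reaction energy alone shifts by 0.6 kcal/mol in the median, at least double the 0.2 kcal/mol of a difference; what is measured is the change of medium, not the error of the continuum model. In this pair the difference changes by 0.2 kcal/mol, within the rule's 0.4 kcal/mol; the 2-furyl member stays the lower member, in the gas phase and in the conductor-like model of toluene.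

How often such an estimate holds was counted on some computed cases of the class; for further cases it may hold less often.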